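`O=C1C[C@@H:8]2[C@H]1[NH:1]2`

Question: for the transfer of H8 from C8 to N1 in `O=C1C[C@@H:8]2[C@H]1[NH:1]2`, how high is the barrier, how long are the two changing bonds at the saddle point, and where on the path does the saddle point lie?

The forecaster thought at once of charge separation. In the reactant C8 is a carbon of the three-membered ring and carries H8, and N1 is the ring nitrogen bonded directly to C8. C8-H8 breaks and N1-H8 forms, and the product `O=C1C[C-:8]2[C@H]1[NH2+:1]2` is drawn with a negative formal charge on C8 and a positive one on N1. The forecaster reasoned that such a pair of charges, with neither solvent nor counterion around it, would cost a great deal of energy. It reasoned further that the carbonyl group could give the negative carbon no conjugative help, since C8 stands one carbon removed from the position next to the ketone. The forecaster pictured the saddle point as a three-centre arrangement, in which H8 would bridge two atoms that are themselves bonded to each other. The partial bonds in such a triangle were expected to be badly bent, and the barrier was expected to be very large on that account. The forecaster argued that a product so costly should pull the saddle point toward itself, so that the transition state would be late. C8-H8 was accordingly expected to be stretched a long way, while N1-H8 was expected to stand close to the length of a finished bond to an ammonium nitrogen.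

Now the calculation, geometry first. The reacting atoms N1, C8 and H8 form a ring of three atoms at the saddle point, and the path runs in one stage. C8-H8 starts out as an ordinary bond: the calculation gives C8-H8 at 1.09 Å at the reactant end of the path. At the other end it gives N1-H8 at 1.02 Å at the product end of the path. Between these two lies the saddle point, for which the calculation gives lengths of 1.18 Å for N1-H8 and 1.38 Å for C8-H8 at the transition state. The motion across it is that of the hydrogen between its two partners, with a single imaginary frequency of 1218i cm-1; within that mode, C8-H8 makes up 61% of the stretching of the two forming and breaking bonds in the imaginary mode.

How far have the bonds changed there? On the measures used, bond orders are Wiberg bond orders in the IAO basis and charges are IAO charges, at B3LYP-D3(BJ)/def2-SVP. The calculation gives an N1-H8 bond order of 0.51 at the transition state and a C8-H8 bond order of 0.39. As a single figure for the position, the two forming and breaking bonds have made 57% of their change in bond order on average. The charges show what has happened at the carbon and at the hydrogen. For the carbon the calculation gives -0.01 e on C8 at the reactant end of the path, and for the hydrogen 0.15 e on H8. At the saddle point it gives -0.19 e on C8 at the transition state and 0.27 e on H8.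

Then the energies. On the convention: what follows is electronic energy at ωB97M-V/def2-TZVP on geometries from B3LYP-D3(BJ)/def2-SVP in the gas phase wherever nothing else is named, with each barrier counted from the minimum at the reactant end of the path. The calculation gives a 65.0 kcal/mol barrier in electronic energy above the minimum at the reactant end of the path at ωB97M-V/def2-TZVP//B3LYP-D3(BJ)/def2-SVP in the gas phase. For the whole step it gives a reaction energy of 49.6 kcal/mol in electronic energy between the minima at the two ends of the path at ωB97M-V/def2-TZVP//B3LYP-D3(BJ)/def2-SVP in the gas phase.

The verdicts, item by item. On the energy, the blind forecast of 72.0 kcal/mol for the barrier in electronic energy above the minimum at the reactant end of the path at ωB97M-V/def2-TZVP//B3LYP-D3(BJ)/def2-SVP in the gas phase came out 7.0 kcal/mol too high. On the forming bond, the blind forecast of 1.24 Å for N1-H8 at the transition state came out 0.06 Å too long, which counts as a hit. On the breaking bond, the forecast of 1.47 Å for C8-H8 came out 0.09 Å too long, which counts as a hit. On the place of the saddle point along the path, the blind forecast that the transition state would be late does not hold: the saddle point is central.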